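What barrier does the step `[H]/N=[C:3](/C)[C:7](=[O:1])[C:4]#C>>[O+:1]#[C-:7].[H]/N=[C:3](/C)[C:4]#C` have, and where does that barrier stand among the barriers of steps of its kind? The carbonyl carbon C7 carries O1 as its ketone oxygen and is flanked by two carbons: C3, the imine carbon, which bears a methyl group and a double bond to a nitrogen with one hydrogen, and C4, the inner carbon of a terminal alkyne. This step is classed by the bonds that change in it: a carbon-carbon bond forms, two carbon-carbon bonds break and a carbon-oxygen double bond becomes a triple bond; the other members are steps that start from one molecule, taken from two public data sets and computed anew, that share this pattern. Of a structure only the changing bonds, and which of them have an atom in common, decide on membership; 10 non-hydrogen atoms is the largest member's size. The reactant `[H]/N=[C:3](/C)[C:7](=[O:1])[C:4]#C` is a single open-chain molecule, an unsaturated ketone in which C7 is the one atom bonded to both C3 and C4. Two bonds break, C7-C3 and C7-C4, and they have C7 as their common atom. One bond forms, C3-C4, between the two carbons that C7 holds apart in the reactant. C7-O1 rises to a triple bond. At the saddle point C3, C4 and C7 form a three-membered ring, and O1 lies outside it. The products are two molecules: carbon monoxide `[C-:7]#[O+:1]`, with a formal negative charge on C7 and a formal positive charge on O1, and `[H]/N=[C:3](/C)[C:4]#C`, in which the new C3-C4 bond puts the alkyne directly on the imine carbon. Electronic energies in the gas phase, barriers from the minimum at the reactant end of the path; both levels on geometries from B3LYP-D3(BJ)/def2-SVP. Between B3LYP-D3(BJ)/def2-SVP and ωB97M-V/def2-TZVP this step's barrier moves by -0.8 kcal/mol: from 81.1 kcal/mol to 80.3 kcal/mol. That move has a median of +1.0 kcal/mol in its class (37 steps computed alike) and runs from -2.5 kcal/mol to +5.0 kcal/mol in eight of ten: this step lies inside that span. The class's median move, +1.0 kcal/mol, is smaller than the allowance, so it is the allowance that counts; the barrier at ωB97M-V/def2-TZVP of a next step computed alike is estimated by its barrier at B3LYP-D3(BJ)/def2-SVP with the class's median added, give or take 4.0 kcal/mol: it held in eight of ten or more of these steps. This step's own barriers, 81.1 kcal/mol at B3LYP-D3(BJ)/def2-SVP and 80.3 kcal/mol at ωB97M-V/def2-TZVP, differ by 0.8 kcal/mol; once the median is added the distance is 1.8 kcal/mol (the sum: 82.1 kcal/mol): within the allowance; on this step the median added makes the miss larger, not smaller. This step is one of the 37 steps counted.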